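I begin with the forecaster. It could see the structures, the bonds that change, the level, the medium and the question. It could see no number from the calculation. I look at the same drawing now.

The reaction as drawn is `CC[N+:2](=[CH2:3])[O-:1].O=C/[CH:7]=[CH:4]/C(F)(F)F>>CC[N:2]1[CH2:3][C@H:4](C(F)(F)F)[C@@H:7](C=O)[O:1]1`.

As drawn, from left to right, this step is a 1,3-dipolar cycloaddition of a nitrone to an alkene.

Partner A is `[CH2:3]=[N+:2]([O-:1])CC`, which bears O1, N2 and C3, and partner B is `O=C/[CH:7]=[CH:4]/C(F)(F)F`, which bears C4 and C7.

I read the structures. The ethyl group stands on N2. The trifluoromethyl group stands on C4, and the formyl group stands on C7. Two bonds must form, C3-C4 and O1-C7. A ring of five atoms closes, and N2 is one of them. Nothing is drawn as breaking.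

Now I follow the forecast, one step at a time. The forecaster expected a strongly exothermic step in a single move, because two bonds form and none breaks. That should push the transition state toward the reactant side. The forecaster reasoned that the formyl group should polarise the alkene, and mistook C3 for the more nucleophilic end of the nitrone, which is in fact the oxygen. On the forecaster's reasoning, C3-C4 should run in front and be the shorter bond at the transition state, while O1-C7 should trail and be the longer one. The forecaster guessed a length for each. The forecaster thought the electron-rich nitrone and the electron-poor alkene well matched. Distorting both partners at once should still cost a fair amount. From that balance the forecaster guessed a barrier above the weakly bound complex. The forecaster concluded that the transition state should be early, since bond orders should stay well under half and the step should be quite exothermic.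

That is the forecast. I turn to the calculation and take one question at a time.

Energies come next. Unless the sentence names something else, read every energy as electronic energy at ωB97M-V/def2-TZVP on geometries from B3LYP-D3(BJ)/def2-SVP in the gas phase and every barrier as measured from the complex of the two partners.

I start with the two ends. Across the path I get a -26.9 kcal/mol reaction energy at ωB97M-V/def2-TZVP//B3LYP-D3(BJ)/def2-SVP in the gas phase, in electronic energy, between the minima at the two ends of the path.

Now the climb. It comes out as a 12.5 kcal/mol barrier at ωB97M-V/def2-TZVP//B3LYP-D3(BJ)/def2-SVP in the gas phase, in electronic energy, above the complex of the two partners.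

The blind forecast of 12.5 kcal/mol for the barrier in electronic energy above the complex of the two partners at ωB97M-V/def2-TZVP//B3LYP-D3(BJ)/def2-SVP in the gas phase came out exactly right, which counts as a hit.

I want to see what makes up that climb. Distortion is my next stop. For the first partner I note an electronic distortion energy of partner A of 13.4 kcal/mol at B3LYP-D3(BJ)/def2-SVP in the gas phase.

For the second I note an electronic distortion energy of partner B of 10.9 kcal/mol at B3LYP-D3(BJ)/def2-SVP in the gas phase.

Against these stands an electronic interaction energy of -28.8 kcal/mol between the two distorted partners at the transition state at B3LYP-D3(BJ)/def2-SVP in the gas phase.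

Then the frontier orbitals. I set the HOMO of partner A at -6.1 eV at B3LYP-D3(BJ)/def2-SVP beside the LUMO of partner B at -2.8 eV at B3LYP-D3(BJ)/def2-SVP. I also set the HOMO of partner B at -7.7 eV at B3LYP-D3(BJ)/def2-SVP beside the LUMO of partner A at -0.7 eV at B3LYP-D3(BJ)/def2-SVP. The gap from the HOMO of partner B to the LUMO of partner A at B3LYP-D3(BJ)/def2-SVP, 7.0 eV, is larger than the gap from the HOMO of partner A to the LUMO of partner B at B3LYP-D3(BJ)/def2-SVP, 3.3 eV.

Now the geometry of this endo transition state, in which the formyl group is s-cis to the reacting double bond beside it. I take the carbon-carbon contact to begin with. The optimised structure has C3-C4 measuring 2.04 Å at the transition state.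

The forecast of 2.18 Å for C3-C4 came out 0.14 Å too long, which counts as a hit.

The carbon-oxygen contact is next. Here the saddle point shows O1-C7 measuring 2.29 Å.

The forecast of 2.42 Å for O1-C7 came out 0.13 Å too long, which counts as a hit.

For scale, I look at the finished ring, with C3-C4 measuring 1.55 Å at the product end of the path and O1-C7 measuring 1.44 Å.

Lengths are done. I move on to electrons. Bond orders are Wiberg bond orders in the IAO basis and charges are IAO charges, at B3LYP-D3(BJ)/def2-SVP.

The two new bonds show a C3-C4 bond order of 0.47 at the transition state and an O1-C7 bond order of 0.25.

Beside them I note a C3-N2 bond order of 1.32, a C4-C7 bond order of 1.41 and an N2-O1 bond order of 1.31.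

Charge has moved between the partners. Partner A has given up 0.18 e of charge at the transition state, and partner B has taken up 0.18 e of charge at the transition state.

One atom I check at both points, O1. I set O1 with a charge of -0.50 e at the reactant end of the path beside O1 with a charge of -0.38 e at the transition state.

Last comes the look of the transition state. The path runs in one stage.

C3-C4 stands at 47% of its change in bond order at the transition state, and O1-C7 stands at 24% of its change in bond order.

At the transition state, C3-C4 is further along than O1-C7.

On average the two forming bonds stand at 35% of their change in bond order at the transition state.

The blind forecast that the transition state would be early holds: the transition state is early.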